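The drawn reaction is `C(#CCCCO)C#C/C=C/[CH:1]=[CH:4]/C(CCCCC)=O.[CH:2]1=[CH:7]C[CH:9]=[CH:8]1.N(c1cc(C(F)(F)F)cc(C(F)(F)F)c1)C(NC1CCCCC1)=S>>[C@@H:4]1([C@H:9]2C[C@@H:7]([C@@H:1]1/C=C/C#CC#CCCCO)[CH:2]=[CH:8]2)C(=O)CCCCC.c1c(cc(cc1NC(=S)NC1CCCCC1)C(F)(F)F)C(F)(F)F`. In the substrate a ketone carbon is bonded to C4, and C4 is double-bonded to C1, which carries a chain with one further alkene, two alkynes and a terminal alcohol. In the cyclopentadiene a five-membered ring holds the double bonds C7-C2 and C8-C9, with a methylene carbon between C7 and C9. In the product C1-C7 and C4-C9 are new bonds. C4-C1, C7-C2 and C8-C9 drop to single bonds, and C2-C8 becomes a double bond. The aryl cyclohexyl thiourea stands unchanged on both sides.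

In kind, the step is a Diels-Alder reaction of an unsaturated carbonyl compound with a thiourea beside it.

The forecaster had the drawings, the changing bonds, the method and what was asked, and no number. The forecaster reasoned that the carbonyl group polarised the alkene and made C1 the electrophilic end. The forecaster expected C4 to be less electrophilic. Bond formation at C1-C7 should therefore be further advanced than at C4-C9. The thiourea was expected to take no covalent part. Its two nitrogen-hydrogen groups should bind the ketone oxygen and increase this imbalance. The forecaster judged that the conjugated chain on C1 might temper the imbalance slightly and should leave its direction unchanged. It expected C1-C7 to be the shorter of the two distances at the transition state.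

The same binding to the ketone oxygen should bring the barrier down. Cyclopentadiene should need only small distortion, the forecaster being of the view that this diene was reactive and pre-organised. The substituent on C1 should push the barrier up somewhat through lost conjugation. The forecaster assumed that association of the partners would give the barrier no benefit.

Turning to the energy of the step, gas-phase electronic energy is meant, measured from the reactant-side minimum; in that minimum the molecules form one complex. Behind the energies and coordinates stands a neural network potential, OrbMol v2. The potential approximates ωB97M-V/def2-TZVPD. Energies and geometries both carry a correction from a small network trained on similar steps at the potential's target DFT level. The calculation yields a barrier of 18.6 kcal/mol. The blind forecast of 14.0 kcal/mol for the barrier ended up 4.6 kcal/mol too low. For the step as drawn there is a reaction energy that comes to -21.0 kcal/mol from start to end of the path, with the products together as one complex. Just one starting conformer and arrangement of the partners was followed.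

The two new bonds in the product stand at a C1-C7 distance of 1.56 Å in the path's last minimum and a C4-C9 distance of 1.57 Å in the path's last minimum. Wiberg bond orders were taken from GFN2-xTB. The saddle point has a bond order of 0.35 for C1-C7 in the transition structure and a bond order of 0.23 for C4-C9. The alkene of the substrate shows a bond order of 1.38 for C4-C1. The cyclopentadiene ring carries a bond order of 1.43 for C7-C2, a bond order of 1.40 for C2-C8 and a bond order of 1.50 for C8-C9.

The geometry of the same structure gives C1-C7 of length 2.10 Å at the saddle point. The guess of 2.10 Å for C1-C7 proved right to the printed digit. The partner bond shows C4-C9 measuring 2.35 Å in the transition state. The forecast of 2.60 Å for C4-C9 was 0.25 Å too long. The drawing leaves out a hydrogen bond from a hydrogen on nitrogen of the aryl cyclohexyl thiourea to a carbonyl oxygen, present at all three points. A hydrogen bond that is not drawn joins another hydrogen on nitrogen of the aryl cyclohexyl thiourea to a carbonyl oxygen at all three points. The carbonyl group on the alkene lies away from the diene (exo), and the other approach is not told here.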